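Question: for the step `N#CC[N:5]=[N+:2]=[N-:8].O=C[CH:4]=[CH2:9]>>N#CC[N:5]1[N:2]=[N:8][C@@H:4](C=O)[CH2:9]1`, what separates its barrier in two kinds of calculation on one set of geometries, where does that gap stand among the steps of its class, and what allowance does it give a next step?

Answer: the azide `N#CC[N:5]=[N+:2]=[N-:8]` carries a cyanomethyl group on N5, so a methylene carbon links N5 to the cyano group. The alkene `[CH2:9]=[CH:4]C=O` carries an aldehyde group on C4, which also bears one hydrogen, while C9 is a methylene end with two hydrogens. As drawn, from left to right, this step is a 1,3-dipolar cycloaddition of an azide to an alkene.

The azide presents a chain of three nitrogens: N5 with its substituent, N2 in the middle with a formal positive charge, and N8 at the end with a formal negative charge. The alkene presents its carbon-carbon double bond between C4 and C9, and the carbon-oxygen double bond of the aldehyde group stands next to C4. Two bonds form. N5-C9 joins the substituted nitrogen to the methylene end of the alkene, and N8-C4 joins the end nitrogen to the carbon that holds the aldehyde group. N5-N2 drops to a single bond, and C9-C4 drops to a single bond. N2 and N8 are drawn doubly bonded on both sides of the arrow.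

The product `N#CC[N:5]1[CH2:9][C@H:4](C=O)[N:8]=[N:2]1` is neutral as drawn and holds a new ring of five atoms. In it, N5 bears the cyanomethyl group, C9 is a ring methylene, and C4 bears the aldehyde group and one hydrogen as a stereocentre drawn in one configuration.

On geometries from B3LYP-D3(BJ)/def2-SVP throughout: electronic energies in the gas phase, with barriers from the separated molecules. -6.0 kcal/mol: by so much this step's barrier moves from B3LYP/def2-SVP, 16.0 kcal/mol, to B3LYP-D3(BJ)/def2-SVP, 10.0 kcal/mol. Of its class 443 steps are computed alike: for them that move has a median of -7.8 kcal/mol, and eight of ten lie between -9.4 kcal/mol and -6.3 kcal/mol: this step lies over the upper end of that span. A next step of this class computed alike: its barrier at B3LYP/def2-SVP plus the class's median, give or take 1.6 kcal/mol, is what to expect at B3LYP-D3(BJ)/def2-SVP: it held in eight of ten or more of these steps. For this step the sum is 8.2 kcal/mol and the barrier at B3LYP-D3(BJ)/def2-SVP 10.0 kcal/mol: 1.8 kcal/mol apart, outside the allowance.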